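Which bonds between labelled atoms have to be made and which have to be broken in the step `C[C:8](=[O:2])[CH:5]=[C:10]=[O:9].N#Cc1cccc([CH:3]=[O:7])c1>>C[C:8]1=[CH:5][C:10](=[O:9])[O:7][C@H:3](c2cccc(C#N)c2)[O:2]1`? The step drawn here, read from left to right, is a [4+2] cycloaddition of an alpha-oxoketene with a carbonyl compound to a 1,3-dioxin-4-one. Two bonds have to be made: O2-C3 forms and C10-O7 forms. No bond breaks outright. O2-C8, C5-C10 and C3-O7 each drop to a single bond, and C8-C5 rises to a double bond.

On the left stands `C[C:8](=[O:2])[CH:5]=[C:10]=[O:9]`, built on the carbon chain C8, C5, C10. C8 bears a methyl group and the doubly bonded O2. C5 bears one hydrogen and links C8 to C10. C10 is the ketene carbon, with double bonds to C5 and to O9. Its partner `N#Cc1cccc([CH:3]=[O:7])c1` is a benzaldehyde with a cyano group in the meta position. The formyl carbon C3 bears one hydrogen and the benzene ring, and O7 is its carbonyl oxygen. The alpha-oxoketene contributes the four atoms O2, C8, C5 and C10, and the aldehyde contributes the two atoms C3 and O7.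

On the right stands `C[C:8]1=[CH:5][C:10](=[O:9])[O:7][C@H:3](c2cccc(C#N)c2)[O:2]1`, a molecule with a six-membered ring that holds two ring oxygens. C3 now carries O2, O7, one hydrogen and the cyanophenyl group, and it is drawn as a stereocentre of one configuration. C8 carries the methyl group, O2 and the double bond to C5. C10 carries O7 and the doubly bonded O9.

By reaction energy is meant the difference between the separate, relaxed molecules of the two sides; all energies are electronic energies in the gas phase; only the level of the energy changes: the geometries are those of B3LYP-D3(BJ)/def2-SVP. This step's reaction energy is -22.1 kcal/mol at B3LYP/def2-SVP and -29.5 kcal/mol at B3LYP-D3(BJ)/def2-SVP; the shift is -7.4 kcal/mol. Within the class, over 473 counted steps, the shift has a median of -6.1 kcal/mol, eight of ten from -7.6 kcal/mol to -4.3 kcal/mol; among those counted, this step lies inside that span. On a further step of the class, its reaction energy at B3LYP/def2-SVP less 6.1 kcal/mol stands for the one at B3LYP-D3(BJ)/def2-SVP, give or take 1.8 kcal/mol (how far the span above reaches from its median); the margin is on the shift between the two levels alone, not on how accurate either level is. For this step the rule yields -22.1 kcal/mol less 6.1 kcal/mol, that is -28.2 kcal/mol; at B3LYP-D3(BJ)/def2-SVP the calculation gives -29.5 kcal/mol, a gap of 1.3 kcal/mol, inside the margin.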